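As drawn, `N#Cc1ccc([N:3]=[N+:5]=[N-:2])cc1.C/[CH:9]=[CH:1]\[N+](=O)[O-]>>C[C@H:9]1[N:2]=[N:5][N:3](c2ccc(C#N)cc2)[C@H:1]1[N+](=O)[O-]` places a nitro group on C1 and a methyl group on C9 of the alkene, and an aryl ring bearing a cyano group on N3 of the azide. N2 is the terminal nitrogen of that chain, with a formal negative charge, and N5 stands between N2 and N3 with a formal positive charge. As drawn, from left to right, this step is a 1,3-dipolar cycloaddition of an azide to an alkene. Two bonds form, N3-C1 and N2-C9, and the product holds a five-membered ring. The C1-C9 double bond drops to a single bond. The N3-N5 bond drops to a single bond as well.

From these structures, the forecaster reasoned that the nitro group would polarise the alkene and leave C9 as its electrophilic end. It mistook N2 for the nucleophilic end, which in an azide is the substituted nitrogen, N3. The forecaster thought that the cyano group would make the azide a poorer donor and raise the barrier. The forecaster judged that the nitro activation should outweigh this effect. The methyl group on C9 was thought to add a small cost at the carbon where bonding should be most advanced. For the overall change, the forecaster argued that trading two pi bonds for two sigma bonds should be strongly favourable. It reasoned that losing the conjugation of the nitro group with the alkene should give back part of that gain. The forecaster assumed that the loss of the azide's delocalization would do the same.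

One convention covers the energies from here on: energies are given in electronic energy at ωB97M-V/def2-TZVP//B3LYP-D3(BJ)/def2-SVP in the gas phase and a barrier is counted from the separated molecules, unless something else is named. The calculation gives an 18.9 kcal/mol barrier at ωB97M-V/def2-TZVP//B3LYP-D3(BJ)/def2-SVP in the gas phase, in electronic energy, above the separated molecules. The blind forecast of 16.0 kcal/mol for the barrier in electronic energy above the separated molecules at ωB97M-V/def2-TZVP//B3LYP-D3(BJ)/def2-SVP in the gas phase was 2.9 kcal/mol too low.

The same saddle point can be quoted in other kinds of energy. The first correction leads to a 20.0 kcal/mol barrier at ωB97M-V/def2-TZVP//B3LYP-D3(BJ)/def2-SVP in the gas phase, in electronic energy with zero-point energy, above the separated molecules. The barrier, counted from the separated molecules, moves by 0.6 kcal/mol when enthalpy takes the place of electronic energy at B3LYP-D3(BJ)/def2-SVP in the gas phase: the two values count as about the same. The free energy of activation is the difference in Gibbs free energy between the transition state and the separated reactants, the quantity that transition-state theory turns into a rate constant. The calculation reaches a 33.4 kcal/mol barrier at ωB97M-V/def2-TZVP//B3LYP-D3(BJ)/def2-SVP in the gas phase, in free energy (harmonic, 1 atm), above the separated molecules. Treatment of the low modes brings a 34.2 kcal/mol barrier at ωB97M-V/def2-TZVP//B3LYP-D3(BJ)/def2-SVP in the gas phase, in free energy (low modes after Grimme, 1 atm), above the separated molecules. A change of standard state brings a 31.5 kcal/mol barrier at ωB97M-V/def2-TZVP//B3LYP-D3(BJ)/def2-SVP in the gas phase, in free energy (harmonic, 1 M), above the separated molecules and a 32.3 kcal/mol barrier at ωB97M-V/def2-TZVP//B3LYP-D3(BJ)/def2-SVP in the gas phase, in free energy (low modes after Grimme, 1 M), above the separated molecules.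

The step ends in the ring. The path closes with a reaction energy of -21.8 kcal/mol at B3LYP-D3(BJ)/def2-SVP in the gas phase, in electronic energy, between the minima at the two ends of the path. The same two minima carry a reaction energy of -28.3 kcal/mol at ωB97M-V/def2-TZVP//B3LYP-D3(BJ)/def2-SVP in the gas phase, in electronic energy, between the minima at the two ends of the path. The step also has a reaction energy of -33.8 kcal/mol at ωB97M-V/def2-TZVP//B3LYP-D3(BJ)/def2-SVP in the gas phase, in electronic energy, between the separate, relaxed molecules of the two sides. The blind forecast of -28.0 kcal/mol for the reaction energy in electronic energy between the separate, relaxed molecules of the two sides at ωB97M-V/def2-TZVP//B3LYP-D3(BJ)/def2-SVP in the gas phase was 5.8 kcal/mol too high.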